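`[CH:8]#[CH:6].C[BH:7]C`

Study notes: what "the barrier" means for this one step. B7 carries two methyl groups and one hydrogen, H7, and each carbon of the triple bond, C8 and C6, carries a single hydrogen and no other group. As drawn: `[CH:8]#[CH:6].C[BH:7]C>>C[B:7](C)[CH:8]=[CH2:6]`. As drawn, from left to right, this step is a hydroboration of an alkyne by a free monomeric borane, boron and hydrogen adding to one side over four centres. The new bonds are C8-B7 and C6-H7, and B7-H7 breaks.

From the structures alone, the forecaster reasoned that the empty p orbital on boron would take electron density from the pi bond. It reasoned that boron would stay a good acceptor with its two methyl groups. The forecaster reasoned that this early attack on the pi system should keep the barrier down. The forecaster argued that the alkyne pi bond should be more exposed than that of an alkene. The forecaster thought that the hydrogen would still have to shift across a tight ring. For the overall change, the forecaster reasoned that a pi bond and a boron-hydrogen bond would be traded for a carbon-boron bond and a carbon-hydrogen bond. The forecaster expected the new carbon-hydrogen bond on a vinyl carbon to be strong. It expected some conjugation between the empty p orbital and the new double bond. The forecaster concluded that the step should be strongly exothermic.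

Convention for these notes: unless something else is named, an energy here is an electronic energy at ωB97M-V/def2-TZVP on geometries from B3LYP-D3(BJ)/def2-SVP in the gas phase, and a barrier is counted from the separated molecules. For this saddle point the calculation finds a 3.9 kcal/mol barrier in electronic energy above the separated molecules at ωB97M-V/def2-TZVP//B3LYP-D3(BJ)/def2-SVP in the gas phase. The blind forecast of 10.0 kcal/mol for the barrier in electronic energy above the separated molecules at ωB97M-V/def2-TZVP//B3LYP-D3(BJ)/def2-SVP in the gas phase came out 6.1 kcal/mol too high.

How does that figure look in other kinds of energy? Zero-point energy is the vibrational energy that a molecule keeps even in its lowest vibrational state. Including it brings a 6.1 kcal/mol barrier in electronic energy with zero-point energy above the separated molecules at ωB97M-V/def2-TZVP//B3LYP-D3(BJ)/def2-SVP in the gas phase. At the level of the geometries, going from electronic energy to electronic energy with zero-point energy at B3LYP-D3(BJ)/def2-SVP in the gas phase raises the barrier, counted from the separated molecules, by 2.2 kcal/mol. Enthalpy comes next, with a 4.8 kcal/mol barrier in enthalpy above the separated molecules at ωB97M-V/def2-TZVP//B3LYP-D3(BJ)/def2-SVP in the gas phase. The harmonic treatment of free energy gives a 16.0 kcal/mol barrier in free energy (harmonic, 1 atm) above the separated molecules at ωB97M-V/def2-TZVP//B3LYP-D3(BJ)/def2-SVP in the gas phase. Changing the standard state gives a 14.1 kcal/mol barrier in free energy (harmonic, 1 M) above the separated molecules at ωB97M-V/def2-TZVP//B3LYP-D3(BJ)/def2-SVP in the gas phase. Treating the low modes after Grimme gives a 15.8 kcal/mol barrier in free energy (low modes after Grimme, 1 atm) above the separated molecules at ωB97M-V/def2-TZVP//B3LYP-D3(BJ)/def2-SVP in the gas phase. With both changes in place, the saddle point stands at a 13.9 kcal/mol barrier in free energy (low modes after Grimme, 1 M) above the separated molecules at ωB97M-V/def2-TZVP//B3LYP-D3(BJ)/def2-SVP in the gas phase.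

What do other levels give? Keeping the structures of the saddle point and of the minima on both sides as B3LYP-D3(BJ)/def2-SVP gave them, the barrier in electronic energy above the separated molecules in the gas phase is 2.4 kcal/mol at B3LYP-D3(BJ)/def2-SVP, 6.2 kcal/mol at B3LYP-D3(BJ)/def2-TZVP, 4.9 kcal/mol at ωB97X-D/6-311+G(d,p), 4.7 kcal/mol at ωB97X-D/def2-TZVP and 3.9 kcal/mol at ωB97M-V/def2-TZVP. Set against the starting level, going from B3LYP-D3(BJ)/def2-SVP to B3LYP-D3(BJ)/def2-TZVP//B3LYP-D3(BJ)/def2-SVP, in electronic energy in the gas phase, raises the barrier, counted from the separated molecules, by 3.8 kcal/mol. On the same footing, going from B3LYP-D3(BJ)/def2-SVP to ωB97X-D/6-311+G(d,p)//B3LYP-D3(BJ)/def2-SVP, in electronic energy in the gas phase, raises the barrier, counted from the separated molecules, by 2.5 kcal/mol. Likewise, going from B3LYP-D3(BJ)/def2-SVP to ωB97X-D/def2-TZVP//B3LYP-D3(BJ)/def2-SVP, in electronic energy in the gas phase, raises the barrier, counted from the separated molecules, by 2.3 kcal/mol.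

Continuum solvent comes last. Going from the gas phase to a conductor-like polarizable continuum model of acetonitrile at B3LYP-D3(BJ)/def2-SVP, in electronic energy, moves the barrier, counted from the separated molecules, by 0.0 kcal/mol, which counts as about the same. Going from the gas phase to the SMD (solvation model based on density) continuum model of acetonitrile at B3LYP-D3(BJ)/def2-SVP, in electronic energy, lowers the barrier, counted from the separated molecules, by 1.1 kcal/mol. Going from the gas phase to a conductor-like polarizable continuum model of toluene at B3LYP-D3(BJ)/def2-SVP, in electronic energy, moves the barrier, counted from the separated molecules, by 0.1 kcal/mol, which counts as about the same.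

Now where the step leads. The step shows a -48.9 kcal/mol reaction energy in electronic energy between the minima at the two ends of the path at ωB97M-V/def2-TZVP//B3LYP-D3(BJ)/def2-SVP in the gas phase. It also shows a -52.6 kcal/mol reaction energy in electronic energy between the minima at the two ends of the path at B3LYP-D3(BJ)/def2-SVP in the gas phase. The two sides have a -51.6 kcal/mol reaction energy in electronic energy between the separate, relaxed molecules of the two sides at ωB97M-V/def2-TZVP//B3LYP-D3(BJ)/def2-SVP in the gas phase. As for where the step lands, the blind forecast of -36.0 kcal/mol for the reaction energy in electronic energy between the separate, relaxed molecules of the two sides at ωB97M-V/def2-TZVP//B3LYP-D3(BJ)/def2-SVP in the gas phase came out 15.6 kcal/mol too high.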